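Let us put the step on the board: `Oc1cc(O)c(cc1)C1=N[C@H](CS1)[C@@](OCC(F)(F)F)([O-:4])[NH2+:6]CCC.[O:9]=[c:3]1[nH:7]cccc1>>c1c(O)ccc(c1O)C1=N[C@@H]([C@@](OCC(F)(F)F)([OH:4])[NH:6]CCC)CS1.[c:3]1([OH:9])cccc[n:7]1`.

The forecaster reasoned that charge separation across one carbon should be very costly in the gas phase. The forecaster judged that the alkoxide oxygen would be a very strong base. The trifluoroethoxy group and the thiazoline were expected to temper that basicity only slightly. The forecaster concluded that the reactant should lie high in energy and that the step should be strongly exothermic. A strongly exothermic step, the forecaster argued, should have a small barrier.

What about the look of the saddle point? The forecaster pictured a concerted but asynchronous transfer. H7 was expected to move first, since the alkoxide should drive the process. The forecaster reasoned that this would leave a ring whose O9 should be strongly basic and should pull H6 away from N6. The remaining cost was expected to lie mostly in moving H6. The forecaster inferred that a downhill step should have a transition state that is early with respect to H6. The forecaster expected N6-H6 to be stretched moderately and H6-O9 to be longer than N6-H6.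

Now we turn to what is drawn. As drawn, the step is a proton relay through 2-pyridone that turns a zwitterionic tetrahedral adduct into the neutral one. In the reactant N6 carries a propyl group, H6 and the positive charge. O4 stands on the carbon that bears N6, and it carries the negative charge. That carbon also bears the trifluoroethoxy group and a five-membered ring holding sulfur and nitrogen. The pyridone is a six-membered ring with H7 on N7 and O9 on C3. N6-H6 and N7-H7 break, while O4-H7 and H6-O9 form. In the products O4 bears the former H7 and O9 bears the former H6.

We begin with the two bonds that must break. The reactant has N6-H6 measuring 1.05 Å at the path's start, beside N7-H7 measuring 1.05 Å at the path's start.

How high is the climb? One note goes up on the board beforehand: counting starts at the reactant-side minimum, in gas-phase electronic energy; in that minimum the molecules lie together as a single complex. A neural network potential named OrbMol v2 provided coordinates and energies. For the step as a whole we write down a -3.6 kcal/mol reaction energy between the minima at either end, with the products still together as one complex. The saddle point gives a barrier that comes to 4.6 kcal/mol, and the blind guess of 3.0 kcal/mol for the barrier lies 1.6 kcal/mol under the calculated value. The barrier starts from a single conformer and arrangement of the partners, and a lower one may exist.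

How far has each proton come? Take H7, the proton that N7 gives to O4. Here the transition state shows N7-H7 at 1.35 Å in the transition state and an O4-H7 distance of 1.15 Å at the transition state. In the product we find O4-H7 of length 0.99 Å at the end of the path. A second note belongs here: bond orders are of Wiberg's kind, computed with GFN2-xTB. Around H7 the transition state carries an N7-H7 bond order of 0.36 at the saddle point and an O4-H7 bond order of 0.51. On the pyridone ring we read an O9-C3 bond order of 1.37.

Now take H6, the proton that N6 gives to O9. Its two contacts at the saddle point have an N6-H6 bond order of 0.65 and an H6-O9 bond order of 0.24. In lengths, the nitrogen side shows N6-H6 of length 1.13 Å at the saddle point; the forecast of 1.18 Å for N6-H6 is 0.05 Å longer than the calculated value. We close the board on the oxygen side, with H6-O9 at 1.42 Å at the transition state, and the guess of 1.38 Å for H6-O9 is 0.04 Å shorter than the calculated value. The potential mimics ωB97M-V/def2-TZVPD. A correction fitted to DFT on related steps lowered the energy of the saddle point by three tenths of a kcal/mol. The electronic energies contain no zero-point energy, while a hydrogen moves in this step.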